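`C[C@:1]1(c2ccc(Br)cc2)[CH:4]=[CH:8][CH2:6][S:5]1(=O)=O>>C/[C:1](c1ccc(Br)cc1)=[CH:4]\[CH:8]=[CH2:6].O=[S:5]=O`

`CC(C)C[C@@:1]1(C)[CH:4]=[CH:8][CH2:6][S:5]1(=O)=O>>CC(C)C/[C:1](C)=[CH:4]/[CH:8]=[CH2:6].O=[S:5]=O`

The pair shown is made of two reactions of a single class: each time, from left to right as drawn, a cheletropic loss of sulfur dioxide from a 3-sulfolene to a diene.

The 4-bromophenyl member and the isobutyl member share the same frame. Each left-hand side is one molecule: a five-membered ring of four carbons and one sulfur, with two oxygens on the sulfur and a methyl group on one of the two ring carbons bonded to sulfur. Going round the ring from that carbon, the labels run C1, C4, C8, C6, S5, and S5 is bonded back to C1. The ring's double bond lies between C4 and C8, and C6 is a methylene. Each right-hand side is two separate molecules: sulfur dioxide, which contains S5, and an open-chain diene with C1, C4, C8 and C6 in a row.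

C1-S5 breaks and C6-S5 breaks. C1-C4 rises to a double bond, C8-C6 rises to a double bond, and C4-C8 drops to a single bond.

One group is changed: the 4-bromophenyl member has a 4-bromophenyl group where the isobutyl member has an isobutyl group. That group is bonded directly to C1, an atom whose bonds change, in the ring on the left and at one end of the diene on the right. In the 4-bromophenyl member the bromine is further off, across the benzene ring from the carbon bonded to C1. In the isobutyl member a methylene carbon is bonded to C1, and the branch point is the next carbon along.

Two reaction energies within 1.0 kcal/mol of each other are too close to call; otherwise the more negative one is named as the lower; right-hand side less left-hand side, taken between the separate, relaxed molecules of the two sides: that is either member's reaction energy; the four reaction energies are electronic energies, computed for the gas phase; the four numbers rest on the structures optimised at B3LYP-D3(BJ)/def2-SVP.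

The reaction energies at B3LYP/def2-SVP are -4.8 kcal/mol (the 4-bromophenyl member) and -1.5 kcal/mol (the isobutyl member), so that the 4-bromophenyl member lies 3.3 kcal/mol lower.

The 4-bromophenyl member's reaction energy at B3LYP-D3(BJ)/def2-SVP amounts to 6.1 kcal/mol, the isobutyl member's to 9.6 kcal/mol: a difference of 3.5 kcal/mol, and the 4-bromophenyl member lies lower.

On paper, the isobutyl member's reaction forwards and the 4-bromophenyl member's backwards add up to an exchange, whose energy is the isobutyl member's reaction energy less the 4-bromophenyl member's.

As the level changes, the 4-bromophenyl member's reaction energy shifts by +10.9 kcal/mol, the isobutyl member's by +11.1 kcal/mol; the difference was +3.3 kcal/mol and becomes +3.5 kcal/mol: a change of 0.2 kcal/mol.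

Within the class (438 counted pairs from 294 reactions), a reaction energy shifts by 7.8 kcal/mol in the median, a difference by 0.4 kcal/mol (sizes only); eight in ten differences change by 1.1 kcal/mol at most; ranking is possible at B3LYP/def2-SVP for 334 pairs: at B3LYP-D3(BJ)/def2-SVP the ranking comes out the same in 312, opposite in none, too close to call in 22; this pair was itself counted for the class.

On a further pair from this class, take the difference at B3LYP-D3(BJ)/def2-SVP to be its value at B3LYP/def2-SVP: within 1.1 kcal/mol of that value eight times out of ten; the lower member stays the lower in 312 of 334 pairs that can be ranked; one reaction energy alone shifts by 7.8 kcal/mol in the median, at least double the 0.4 kcal/mol of a difference; the 1.1 kcal/mol reflects how the differences scatter, not how accurate either level is.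

This pair's own difference changes by 0.2 kcal/mol between the two settings, within the rule's 1.1 kcal/mol; the 4-bromophenyl member stays the lower member, at B3LYP/def2-SVP and at B3LYP-D3(BJ)/def2-SVP.

How often such an estimate holds was counted on some computed cases of the class; for further cases it may hold less often.

On the same geometries the more reliable ωB97M-V/def2-TZVP gives reaction energies of +14.2 kcal/mol for the 4-bromophenyl member and +15.9 kcal/mol for the isobutyl member.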